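I take the reaction as drawn, `CCOC(=O)C[C:2](C)([CH3:5])[N+:4](=[O:8])[O-:9]>>CCOC(=O)C[C:2](C)=[CH2:5].[N:4](=[O:8])[OH:9]`, and I name the bonds. H5-O9 forms. H5-C5 breaks. C2-N4 breaks. That is one bond formed and two broken, and I write that count down before going on. C5-C2 rises to a double bond. Now I read the atoms around that bond. C2 carries N4, a methyl group, C5 and the methylene that leads to the ester group. H5 sits on C5 in the reactant and on O9 in the product. O9 is bonded to N4 on both sides of the arrow, so the atom that takes up H5 stays on the nitrogen that leaves C2. As drawn, from left to right, this step is a five-centre loss of nitrous acid from a nitroalkane.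

I have the structures, so I turn to the energy, and I ask three plain questions. How high is the saddle point? From where do I count it? How far does the number move when the same geometries go to another level? I take them in that order. Here the level is ωB97M-V/def2-TZVP//B3LYP-D3(BJ)/def2-SVP in the gas phase, energies are told in electronic energy and a barrier is measured from the reactant at its lowest located minimum, save where something else is named. For the saddle point, the calculation gives a barrier of 46.5 kcal/mol in electronic energy above the reactant at its lowest located minimum at ωB97M-V/def2-TZVP//B3LYP-D3(BJ)/def2-SVP in the gas phase.

That settles the height for one count, and I move to the starting point. The path has a minimum at its reactant end, and that minimum is a starting point of its own. I write down beside the previous value a barrier of 45.6 kcal/mol in electronic energy above the minimum at the reactant end of the path at ωB97M-V/def2-TZVP//B3LYP-D3(BJ)/def2-SVP in the gas phase.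

Next come the levels, and I keep the geometries fixed. The barrier in electronic energy above the reactant at its lowest located minimum in the gas phase, always with the saddle point and the minima on both sides as optimised at B3LYP-D3(BJ)/def2-SVP, comes to 44.0 kcal/mol at B3LYP-D3(BJ)/def2-SVP, 41.1 kcal/mol at B3LYP-D3(BJ)/def2-TZVP, 44.2 kcal/mol at PBE0-D3(BJ)/def2-TZVP, 46.1 kcal/mol at ωB97X-D/6-311+G(d,p) and 46.5 kcal/mol at ωB97M-V/def2-TZVP. I now go through the shifts one at a time, each against the level of the geometry. I begin with the same functional in the other basis set. From B3LYP-D3(BJ)/def2-SVP to B3LYP-D3(BJ)/def2-TZVP//B3LYP-D3(BJ)/def2-SVP the barrier, counted from the reactant at its lowest located minimum, falls by 2.9 kcal/mol; both barriers are in electronic energy in the gas phase. I change the functional for the next comparison. From B3LYP-D3(BJ)/def2-SVP to PBE0-D3(BJ)/def2-TZVP//B3LYP-D3(BJ)/def2-SVP the barrier, counted from the reactant at its lowest located minimum, moves by 0.2 kcal/mol: the two values count as about the same; both barriers are in electronic energy in the gas phase. One comparison remains on my list. From B3LYP-D3(BJ)/def2-SVP to ωB97X-D/6-311+G(d,p)//B3LYP-D3(BJ)/def2-SVP the barrier, counted from the reactant at its lowest located minimum, rises by 2.1 kcal/mol; both barriers are in electronic energy in the gas phase.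

Where does the step lead? It leads to `C=C(C)CC(=O)OCC` and nitrous acid, `O=NO`. I note a 20.4 kcal/mol reaction energy in electronic energy between the minima at the two ends of the path at B3LYP-D3(BJ)/def2-SVP in the gas phase. I end on a 16.9 kcal/mol reaction energy in electronic energy between the minima at the two ends of the path at ωB97M-V/def2-TZVP//B3LYP-D3(BJ)/def2-SVP in the gas phase.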